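`[c:3]1([c:8](ccc[cH:9]1)[CH:5](C)C)-[n:7]1[c:4]2c([C@@H](c3ccc(Oc4ccccc4)cc3)S[C@@H](C)C([NH:1]2)=O)c(C)[n:2]1`

How high is the barrier to swinging the aryl ring about N7-C3? We turn to the drawing: `[c:3]1([c:8](ccc[cH:9]1)[CH:5](C)C)-[n:7]1[c:4]2c([C@@H](c3ccc(Oc4ccccc4)cc3)S[C@@H](C)C([NH:1]2)=O)c(C)[n:2]1`. The moving part is N7-C3, the bond from a pyrazole nitrogen to a benzene ring that carries an isopropyl group on C8. The pyrazole bears a methyl group and is fused to a seven-membered ring, and C4 carries the lactam nitrogen of that ring, which also holds a sulfur atom and a phenoxyphenyl group. The step is a biaryl-type turn through the plane. We list what meets at the axis. Of the four atoms beside the axis, N2 is bare, C4 belongs to a fused ring, C9 bears a hydrogen and C8 bears a branched alkyl carbon. Going through the plane brings C4 past C9 and N2 past C8. A neural network potential named OrbMol v2 supplied both geometries and energies.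

The forecaster took this flat form as the easier passage, since the isopropyl on C8 slides past bare N2 while the small H9 on C9 passes the lactam nitrogen on C4. It reasoned that the isopropyl could turn its methine hydrogen H5 into the ring plane toward N2, leaving a mild contact with the lone pair rather than a severe clash. The more serious strain, it thought, lay on the other edge, where H9 pressed against the lactam nitrogen and its hydrogen H1, with that nitrogen held by the fused seven-membered ring. It counted the splayed outer bonds of the five-membered ring, the opening angles at C3 and N7 and some buckling as relief, and it allowed conjugation to return a little stabilisation in the flat form. It settled on a moderate barrier, far below the passage that would force the isopropyl past the lactam nitrogen. For the start, it reasoned that the isopropyl and the substituted C4 drove the rings toward perpendicular, while weak conjugation and the open side at N2 left them a little short of it.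

The potential imitates ωB97M-V/def2-TZVPD. We take the geometry first. The twist about N7-C3 is about 65° before the turn, 1° at the saddle point and about 65° after the turn. The guess for the twist at the start, 78°, lay about 13° too wide. The dihedral angle C4-N7-C3-C8 is 179° in the transition structure. N7-C3 is 1.43 Å before the turn, 1.44 Å at the transition state and 1.43 Å after the turn. The angle C4-N7-C3 moves from 127° before the turn to 131° in the transition structure and to 127° after the turn. Now we look at the contacts. On the edge where C4 faces C9, the closest contact at the transition state is H1···H9 at 2.05 Å. On the edge where N2 faces C8, the closest contact at the transition state is N2···H5 at 2.18 Å.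

We come back to our opening question. Numbers mean gas-phase electronic energy, measured from the starting form, where nothing else is named. We read off a climb of 10.5 kcal/mol in electronic energy to the saddle point, and we pair it with a free energy barrier of 12.4 kcal/mol at 298 K (low modes treated after Grimme). The path began from a single initial conformer. The guess for the barrier in electronic energy, 11.0 kcal/mol, proved 0.5 kcal/mol too high. The end lies at 0.3 kcal/mol in electronic energy against the start, which counts as level. In free energy at 298 K the end lies at 0.9 kcal/mol against the start. The passage with C4 facing C8 was not computed.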